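Let us put on the board what the forecaster could see, and what not. It had the two reactants, `OC1[CH2:8][CH:6]1[OH:1]` and `O=[C:3]=[NH:9]`, the one product `O=[C:3]([NH2:9])[CH2:8]C(O)[CH:6]=[O:1]`, and the list of bonds that change. It had no geometry of the saddle point and no energy of any kind.

We read the drawn structures ourselves. The ring partner is a three-membered carbon ring with a hydroxyl group on C6 and a second hydroxyl group on the neighbouring ring carbon; C8 is the methylene of the ring. C8-C3 forms. N9-H1 forms. C8-C6 breaks, and that opens the ring. O1-H1 breaks. C6-O1 rises to a double bond, the aldehyde of the product, and C3-N9 drops to a single bond, the carbon-nitrogen bond of the amide. The reacting atoms H1, O1, C6, C8, C3 and N9 close a ring of six at the transition state.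

Now the forecaster's reasoning. The forecaster pictured an ene-like process in a single step, and it reasoned that a six-membered arrangement should be geometrically comfortable. The forecaster argued that the opening of the small ring, the new carbonyl group and the new amide should all help the product side. The forecaster held that the motion would still be demanding, since a carbon-carbon sigma bond must be given up while a hydrogen changes partners. From this it guessed a barrier that should stay below those of ordinary uncatalysed additions to such a cumulene. On the hydrogen, the forecaster reasoned that nitrogen would accept it readily as the cumulene bends, so that the transfer should be the more advanced part of the change. It expected the hydrogen to sit roughly in the middle between O1 and N9, with both of its bonds stretched. The forecaster thought that these partial changes would balance, so the transition state should be central.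

We turn to the geometry of the saddle point. The calculation gives C8-C3 at 2.13 Å and N9-H1 at 1.87 Å and C8-C6 at 1.95 Å and O1-H1 at 1.00 Å at the transition state. For anything beyond lengths we need a convention: the bond orders are of Wiberg's kind, in the IAO basis and the charges are IAO charges, at B3LYP-D3(BJ)/def2-SVP on the data set's geometries. On the two carbon-carbon bonds, the calculation gives a bond order of 0.33 for C8-C3 at the transition state and a bond order of 0.52 for C8-C6. For the hydrogen's two bonds it gives a bond order of 0.72 for O1-H1 and a bond order of 0.13 for N9-H1. On how the carbon skeleton stands against the hydrogen: at the transition state, N9-H1 is less advanced than C8-C3, and at the transition state, C8-C6 is further along than O1-H1. So the forecaster's guess that the hydrogen transfer would be the more advanced part does not hold. Over all four, the four forming and breaking bonds have made 29% of their change in bond order on average at the transition state. The charges at the two atoms that join show -0.43 e on C8 and 0.49 e on C3.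

How high does this saddle point stand? A word on the bookkeeping: barriers are counted from the separate reactants, each as the data set optimised it on its own; unless something else is named they are given in electronic energy, in the gas phase, at B3LYP-D3/TZVP. The energies are the RGD1 data set's own, at B3LYP-D3/TZVP; the set assigned the saddle point to this reaction with a trained classifier and reports no path followed from it at a DFT level; bond orders and charges are ours, at B3LYP-D3(BJ)/def2-SVP on the data set's geometries. The calculation gives a 42.3 kcal/mol barrier in electronic energy at B3LYP-D3/TZVP in the gas phase (above the separate reactants, each as the data set optimised it on its own). For the balance of the two sides it gives a reaction energy of -40.5 kcal/mol in electronic energy at B3LYP-D3/TZVP in the gas phase (between the molecules of the two sides, each as the data set optimised it on its own). The way back has a reverse barrier of 82.8 kcal/mol in electronic energy at B3LYP-D3/TZVP in the gas phase (above the product as the data set optimised it on its own).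

Now we go through the guesses one by one. On the height: the blind forecast of 28.0 kcal/mol for the barrier in electronic energy at B3LYP-D3/TZVP in the gas phase (above the separate reactants, each as the data set optimised it on its own) came out 14.3 kcal/mol too low. On the bond that the hydrogen gives up: the blind forecast of 1.15 Å for O1-H1 at the transition state came out 0.15 Å too long, which counts as a hit. On the bond that it makes to nitrogen: the forecast of 1.30 Å for N9-H1 came out 0.57 Å too short. On where the saddle point lies between the two sides: the blind forecast that the transition state would be central does not hold: the saddle point is early.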